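I begin with what the forecaster could see: the drawn reaction `Cl[C:8]#[N+:7][N-:1]c1ccccc1.CC(=O)[C:3]#[CH:4]>>CC(=O)[c:3]1[c:8](Cl)[n:7][n:1](-c2ccccc2)[cH:4]1`, the bonds that change, the level and the medium. It could see no number from the calculation.

The step drawn here, read from left to right, is a 1,3-dipolar cycloaddition of a nitrile imine to an alkyne.

Partner A is `Cl[C:8]#[N+:7][N-:1]c1ccccc1`, which bears N1, N7 and C8, and partner B is `[CH:4]#[C:3]C(C)=O`, which bears C3 and C4.

I take the structures apart first. C8 carries the chlorine and is joined to N7. N7 is joined to N1, and N1 carries the phenyl ring. In the other molecule C3 carries the acetyl group and C4 carries the hydrogen. A triple bond joins those two carbons. Two bonds form: C8-C3 and N1-C4. So a ring of five atoms closes, with C3, C8, N7, N1 and C4 in it.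

Now the forecaster's reasoning, as I retell it. It reasoned that the dipole was highly reactive. It thought the acetyl group would make the triple bond electron-poor. The forecaster expected a strong interaction between the two molecules, so that interaction should ease the climb. That gave it a figure for the barrier.

Then the lengths. The forecaster pictured N1 reaching toward C4. It thought the acetyl group would deplete C4 of electron density most. It expected that contact to be the more advanced one, like a conjugate addition. The forecaster judged C3 the less electrophilic and more encumbered end, so C8-C3 should stay the longer contact.

Then the look of the saddle point. The forecaster argued that an easy climb and a strongly exothermic ring closure should put the transition state near the reactants. It concluded that the transition state should be early, with both forming bonds still long.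

Now I turn to the calculation. Here the level is ωB97M-V/def2-TZVP//B3LYP-D3(BJ)/def2-SVP in the gas phase, energies are told in electronic energy and a barrier is measured from the complex of the two partners, save where something else is named.

The climb comes first. The calculation gives a barrier of 5.9 kcal/mol at ωB97M-V/def2-TZVP//B3LYP-D3(BJ)/def2-SVP in the gas phase, in electronic energy, above the complex of the two partners. The blind forecast of 11.0 kcal/mol for the barrier in electronic energy above the complex of the two partners at ωB97M-V/def2-TZVP//B3LYP-D3(BJ)/def2-SVP in the gas phase lies 5.1 kcal/mol over the calculated value.

What does that climb cost each partner? The electronic distortion energy of partner B at B3LYP-D3(BJ)/def2-SVP in the gas phase, 2.8 kcal/mol, is smaller than that of partner A, 7.1 kcal/mol. Next comes an electronic interaction energy of -11.4 kcal/mol between the two distorted partners at the transition state at B3LYP-D3(BJ)/def2-SVP in the gas phase.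

I go on to the frontier orbitals. Partner A has the HOMO of partner A at -6.1 eV at B3LYP-D3(BJ)/def2-SVP and the LUMO of partner A at -2.4 eV at B3LYP-D3(BJ)/def2-SVP. Partner B has the HOMO of partner B at -7.4 eV at B3LYP-D3(BJ)/def2-SVP and the LUMO of partner B at -1.8 eV at B3LYP-D3(BJ)/def2-SVP. The gap from the HOMO of partner B to the LUMO of partner A at B3LYP-D3(BJ)/def2-SVP, 5.0 eV, is larger than the gap from the HOMO of partner A to the LUMO of partner B at B3LYP-D3(BJ)/def2-SVP, 4.3 eV.

And the whole step? I write down a -118.1 kcal/mol reaction energy at ωB97M-V/def2-TZVP//B3LYP-D3(BJ)/def2-SVP in the gas phase, in electronic energy, between the minima at the two ends of the path.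

Now the geometry of the saddle point. I start with the contact between the two carbons. The optimised structure has C8-C3 measuring 2.42 Å at the transition state. The forecast of 2.45 Å for C8-C3 is 0.03 Å longer than the calculated value and counts as a hit.

The contact between nitrogen and carbon is next. The same structure has N1-C4 measuring 2.39 Å. The forecast of 2.20 Å for N1-C4 is 0.19 Å shorter than the calculated value.

The ring then closes. The path ends with C8-C3 measuring 1.43 Å at the product end of the path and N1-C4 measuring 1.36 Å.

How far have the bonds come at the saddle point? By bond order is meant the Wiberg bond order in the IAO basis, by charge the IAO charge, at B3LYP-D3(BJ)/def2-SVP. The new contacts carry C8-C3 with a bond order of 0.16 at the transition state and N1-C4 with a bond order of 0.18. Among the bonds of the partners I note N7-N1 with a bond order of 1.44, C8-N7 with a bond order of 2.00 and C3-C4 with a bond order of 2.63.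

I put the progress in percent. C8-C3 stands at 12% of its change in bond order, and N1-C4 stands at 13% of its change in bond order. The two forming bonds have made 13% of their change in bond order on average. Along the path the bonds change in one stage.

The blind forecast that the transition state would be early holds: the transition state is early.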